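`C=C/[CH:4]=[C:8](c1ccoc1)\[CH:2]=[CH:3]/[CH3:7]`

Let us begin with the two bonds at stake, H7-C4 and H7-C7, and draw them in place: `C=C/[CH:4]=[C:8](c1ccoc1)\[CH:2]=[CH:3]/[CH3:7]>>C=C[CH2:4]/[C:8](c1ccoc1)=[CH:2]\[CH:3]=[CH2:7]`. H7-C4 forms and H7-C7 breaks. H7 starts on C7, the methyl carbon at the end of the chain, and it ends on C4, the carbon that carries the vinyl group. Between those two carbons the double bonds move along the chain: C7-C3 rises to a double bond, C3-C2 drops to a single bond, C2-C8 rises to a double bond and C8-C4 drops to a single bond. The ring on C8, with its oxygen, is drawn alike on both sides.

As drawn, from left to right, this step is a [1,5]-sigmatropic hydrogen shift.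

The saddle point and the minima on both sides were optimised at B3LYP-D3(BJ)/def2-SVP, and every other level here is a single point on those geometries. So we have questions for the board. How high is the barrier at each level? What reaction energy does each level give? How far does each barrier stand from the one at the geometry's own level?

The setting, unless another is named: electronic energy, B3LYP-D3(BJ)/def2-SVP, the gas phase, with a barrier measured from the reactant at its lowest located minimum. Our starting entry for the step is a barrier of 37.8 kcal/mol in electronic energy above the reactant at its lowest located minimum at B3LYP-D3(BJ)/def2-SVP in the gas phase. The next single point gives a barrier of 36.0 kcal/mol in electronic energy above the reactant at its lowest located minimum at PBE0-D3(BJ)/def2-SVP//B3LYP-D3(BJ)/def2-SVP in the gas phase. With a change of basis set, the entry becomes a barrier of 37.0 kcal/mol in electronic energy above the reactant at its lowest located minimum at PBE0-D3(BJ)/def2-TZVP//B3LYP-D3(BJ)/def2-SVP in the gas phase. Moving to another functional, we write down a barrier of 39.6 kcal/mol in electronic energy above the reactant at its lowest located minimum at ωB97X-D/def2-SVP//B3LYP-D3(BJ)/def2-SVP in the gas phase. The final entry in the column is a barrier of 41.1 kcal/mol in electronic energy above the reactant at its lowest located minimum at M06-2X/6-311+G(d,p)//B3LYP-D3(BJ)/def2-SVP in the gas phase.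

Now we turn to the product end of the step. Here we begin with a 5.0 kcal/mol reaction energy in electronic energy between the reactant and the product, each at its lowest located minimum at B3LYP-D3(BJ)/def2-SVP in the gas phase. Beside it we write a 5.2 kcal/mol reaction energy in electronic energy between the reactant and the product, each at its lowest located minimum at PBE0-D3(BJ)/def2-SVP//B3LYP-D3(BJ)/def2-SVP in the gas phase. The following line carries a 5.0 kcal/mol reaction energy in electronic energy between the reactant and the product, each at its lowest located minimum at PBE0-D3(BJ)/def2-TZVP//B3LYP-D3(BJ)/def2-SVP in the gas phase. Under that stands a 4.8 kcal/mol reaction energy in electronic energy between the reactant and the product, each at its lowest located minimum at ωB97X-D/def2-SVP//B3LYP-D3(BJ)/def2-SVP in the gas phase. The column closes with a 4.7 kcal/mol reaction energy in electronic energy between the reactant and the product, each at its lowest located minimum at M06-2X/6-311+G(d,p)//B3LYP-D3(BJ)/def2-SVP in the gas phase.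

Back to the barriers, we now set each one against the geometry's own level, in the same order as before. We begin with the entry on the same basis set: from B3LYP-D3(BJ)/def2-SVP to PBE0-D3(BJ)/def2-SVP//B3LYP-D3(BJ)/def2-SVP the barrier, counted from the reactant at its lowest located minimum, falls by 1.8 kcal/mol; both barriers are in electronic energy in the gas phase. Keeping the functional and changing the basis set, from B3LYP-D3(BJ)/def2-SVP to PBE0-D3(BJ)/def2-TZVP//B3LYP-D3(BJ)/def2-SVP the barrier, counted from the reactant at its lowest located minimum, moves by 0.8 kcal/mol: the two values count as about the same; both barriers are in electronic energy in the gas phase. Turning to the next name on the board, from B3LYP-D3(BJ)/def2-SVP to ωB97X-D/def2-SVP//B3LYP-D3(BJ)/def2-SVP the barrier, counted from the reactant at its lowest located minimum, rises by 1.8 kcal/mol; both barriers are in electronic energy in the gas phase. The final line of our column reads across like this: from B3LYP-D3(BJ)/def2-SVP to M06-2X/6-311+G(d,p)//B3LYP-D3(BJ)/def2-SVP the barrier, counted from the reactant at its lowest located minimum, rises by 3.3 kcal/mol; both barriers are in electronic energy in the gas phase.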